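The forecaster's first thought on seeing `C[C:3](=[O:7])[O:4][C@:8](C)(c1ccccc1)[CH3:1]>>C[C:3]([OH:7])=[O:4].C[C:8](c1ccccc1)=[CH2:1]` was that C8 should part easily from O4. The step drawn here, read from left to right, is an ester pyrolysis (syn elimination of an acid from a carboxylic or carbonic ester).

What does the drawing itself settle? C8 bears O4, the phenyl ring and two methyl groups, and C1 is one of those methyl groups. H1-C1 breaks, H1-O7 forms, C8-O4 breaks, C1-C8 and O4-C3 rise to double bonds, and C3-O7 drops to a single bond. The drawing settles nothing beyond that, and the rest has to be reasoned.

The forecaster reasoned that a tertiary centre bearing a phenyl ring would stabilise any positive charge building up as C8-O4 stretches. It expected the same ring to conjugate with the developing double bond. The forecaster concluded that the barrier should lie well below that of a plain primary acetate. It reasoned that C8-O4 would be stretched far at the transition state, while the hydrogen transfer would lag and H1-C1 would be extended only moderately. The forecaster pictured C1-C8 as partly shortened, so the transition state should lie at a central position between reactant and products.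

Three things now have to be known: how high the climb is, how long the changing bonds are, and where the transition state lies on the way. A height means nothing until its terms are fixed, and here energies are given in free energy (harmonic, 1 M) at ωB97M-V/def2-TZVP//B3LYP-D3(BJ)/def2-SVP in the gas phase, unless something else is named, and a barrier is counted from the minimum at the reactant end of the path.

How high, then, is the climb, and how much does the answer depend on the method? With the saddle point and the minima on both sides kept as optimised at B3LYP-D3(BJ)/def2-SVP, the barrier in free energy (harmonic, 1 M) above the minimum at the reactant end of the path in the gas phase comes to 33.1 kcal/mol at B3LYP-D3(BJ)/def2-SVP, 42.1 kcal/mol at M06-2X/6-311+G(d,p), 37.5 kcal/mol at ωB97X-D/6-311+G(d,p), 38.0 kcal/mol at ωB97X-D/def2-TZVP and 39.5 kcal/mol at ωB97M-V/def2-TZVP. The blind forecast of 37.0 kcal/mol for the barrier in free energy (harmonic, 1 M) above the minimum at the reactant end of the path at ωB97M-V/def2-TZVP//B3LYP-D3(BJ)/def2-SVP in the gas phase was 2.5 kcal/mol too low.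

Does the surrounding medium move that height? Going from the gas phase to a conductor-like polarizable continuum model of acetonitrile at B3LYP-D3(BJ)/def2-SVP, in electronic energy, lowers the barrier, counted from the reactant at its lowest located minimum, by 1.5 kcal/mol. Going from the gas phase to a conductor-like polarizable continuum model of toluene at B3LYP-D3(BJ)/def2-SVP, in electronic energy, moves the barrier, counted from the reactant at its lowest located minimum, by 0.8 kcal/mol, which counts as about the same. And what separates the two ends of the step? For that the calculation reports a reaction energy in free energy (harmonic, 1 M) between the minima at the two ends of the path at ωB97M-V/def2-TZVP//B3LYP-D3(BJ)/def2-SVP in the gas phase that comes to 5.4 kcal/mol.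

Is there one saddle to examine, or several? The path runs in one stage. The reacting atoms form a ring of six atoms at the transition state, and the optimised structure has a single imaginary frequency of 869i cm-1. Which atoms carry that motion? H1-O7 makes up 57% of the stretching of the three forming and breaking bonds in the imaginary mode, H1-C1 makes up 41% of the stretching of the three forming and breaking bonds in the imaginary mode, and C8-O4 makes up 2% of the stretching of the three forming and breaking bonds in the imaginary mode.

Motion is one question and position another, and position needs the lengths. What happens to the bond from C1 to its hydrogen? The path opens with an H1-C1 distance of 1.10 Å at the reactant end of the path and comes to an H1-C1 distance of 1.24 Å at the transition state. The forecast of 1.32 Å for H1-C1 was 0.08 Å too long, which counts as a hit.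

The same question goes to the bond from C8 to the alkoxy oxygen. The record of that bond opens with a C8-O4 distance of 1.46 Å at the reactant end of the path and comes to a C8-O4 distance of 2.23 Å at the transition state. The forecast of 2.05 Å for C8-O4 was 0.18 Å too short.

Lengths of different bonds cannot be compared directly, and a common measure is needed. Here by bond order is meant the Wiberg bond order in the IAO basis, by charge the IAO charge, at B3LYP-D3(BJ)/def2-SVP. The breaking bonds stand at a bond order of 0.56 for H1-C1 at the transition state and a bond order of 0.21 for C8-O4, beside a bond order of 0.29 for H1-O7. The bonds of the ring between them carry a bond order of 1.27 for C1-C8, a bond order of 1.48 for O4-C3 and a bond order of 1.42 for C3-O7.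

What do the atoms carry meanwhile? The calculation starts with O4 with a charge of -0.37 e at the reactant end of the path and arrives at O4 with a charge of -0.53 e at the transition state. It likewise starts with H1 with a charge of 0.15 e at the reactant end of the path and arrives at H1 with a charge of 0.26 e at the transition state.

How far has each bond come? C8-O4 has covered 75% of the way to its product bond order. H1-C1 has covered 42% of the way to its product bond order, and H1-O7 has covered 36% of the way to its product bond order. Over all of them, the three forming and breaking bonds have made 51% of their change in bond order on average. The blind forecast that the transition state would be central holds: this is a central transition state.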